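At the reactant end of the path stands `CC[C:5]1=[CH:6][CH:1]=[CH:2][C@:9]1(C)[CH:8]=O`, a five-membered carbon ring with two double bonds and one ring carbon, C9, that has four carbon neighbours. I read a starting material like this one carbon at a time. C9 is bonded to the ring carbons C5 and C2, to a methyl group and to C8, the carbon of the formyl group. C5 carries the ethyl group and is double-bonded to C6. C1 is double-bonded to C2. C6, C1 and C2 each hold one hydrogen.

The step as drawn, with labels on the reacting atoms, is `CC[C:5]1=[CH:6][CH:1]=[CH:2][C@:9]1(C)[CH:8]=O>>CC[C:5]1=[C:9](C)[C@@H:2]([CH:8]=O)[CH:1]=[CH:6]1`. The step drawn here, read from left to right, is a [1,5]-sigmatropic shift of an acyl group around a cyclopentadiene ring.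

Read across the arrow, the formyl group leaves C9 and ends up on C2, the ring neighbour of C9. C8-C2 forms and C8-C9 breaks. The methyl group stays on C9, the ethyl group stays on C5 and the hydrogen stays on C2, so C2 becomes the ring carbon with four single bonds. The ring stays five-membered. The double bonds shift with the group: C9-C5 rises to a double bond, C1-C6 rises to a double bond, C2-C1 drops to a single bond and C6-C5 drops to a single bond.

One note on the numbers: unless something else is named, an energy here is an electronic energy at B3LYP-D3(BJ)/def2-SVP in the gas phase and a barrier is counted from the minimum at the reactant end of the path. Charges are IAO charges and bond orders are Wiberg bond orders in the IAO basis.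

The first thing I ask of the path is a place. Where does the transition state lie? The transition state comes at 41% of the stretch of the path in which the bonds change. The atom to look at there is C8, with its bonds to C9 and C2: at 41% of the stretch of the path in which the bonds change, the electronic energy at B3LYP-D3(BJ)/def2-SVP in the gas phase is 14.3 kcal/mol above the minimum at the reactant end of the path, with C8-C2 at 1.83 Å (bond order 0.48), C8-C9 at 1.84 Å (0.46). Going by the bonds, does that structure look like one end of the path, or like something in between? Judged by how far the bond changes have come at the transition state, 50% on average (under 40% early, over 60% late), the transition state is central; the per cent of the stretch says where it lies on the way, which is another measure.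

What does the shift cost? The calculation gives a barrier that comes to 14.3 kcal/mol in electronic energy above the minimum at the reactant end of the path at B3LYP-D3(BJ)/def2-SVP in the gas phase. Beside it stands a barrier that comes to 15.1 kcal/mol in electronic energy above the minimum at the reactant end of the path at ωB97M-V/def2-TZVP//B3LYP-D3(BJ)/def2-SVP in the gas phase.

One carbon gives up C8 and another takes it, and a chemist wants to know the timing. Do C8-C9 and C8-C2 change one after the other, or in step? Along the path C8-C9 and C8-C2 change together. C8-C9 and C8-C2 are about equally far along at the transition state. Along the path the bonds change in one stage.

Next, the bonds to read are C8-C2 and C8-C9 again: at 99% of the stretch of the path in which the bonds change, the electronic energy at B3LYP-D3(BJ)/def2-SVP in the gas phase is 2.1 kcal/mol above the minimum at the reactant end of the path, with C8-C2 at 1.56 Å (bond order 0.89), C8-C9 at 2.27 Å (0.08). The point at 99% of that stretch is not the path's end: its energy stands 2.3 kcal/mol above the minimum at the product end of the path. The shift carries a -0.2 kcal/mol reaction energy in electronic energy between the minima at the two ends of the path at B3LYP-D3(BJ)/def2-SVP in the gas phase.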